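A: How high is the barrier in this step?

B: Start with the drawing. `C[C@@H]1CN(Cc2ccc(-c3cc[c:2]([I:1])cc3)cc2)C(=O)O1.[Cu:4]<-1(<-[n]2c(cccc2)-c2[n]1cccc2)[N:3]1CCCC1=O>>[Cu:4]<-1([c:2]2ccc(-c3ccc(CN4C(O[C@H](C)C4)=O)cc3)cc2)([N:3]2C(=O)CCC2)([I:1])<-[n]2ccccc2-c2[n]1cccc2`

A: What kind of step is it?

B: In kind, the step is an oxidative addition of an aryl halide to a neutral copper complex. As the drawing has it, Cu4-C2 and Cu4-I1 form while C2-I1 breaks. OrbMol v2 (a neural network potential) gave both geometries and energies.

A: What sits on the metal?

B: The ligands of Cu4 at the start include bipyridine and a deprotonated pyrrolidinone. N3 belongs to a five-membered lactam ring and is bonded to Cu4 and to the carbonyl carbon of that ring. In the drawing an arrow marks a bond for which the ligand gives both electrons.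

A: And the other partner?

B: C2 carries I1 on a benzene ring, and the para carbon of that ring holds a second benzene ring. A methylene group links this second ring to the nitrogen of a five-membered cyclic carbamate with a methyl group on its ring. At the start the two molecules form one complex. At the start the aryl halide lies beside the complex and is not bound to Cu4, so the barrier holds its whole approach. The complex was taken as a singlet throughout.

A: How did the forecast read all this?

B: The forecaster had the structures, the type of step, the method and a remark on the start, and no number. The forecaster reasoned that the soft bipyridine nitrogens and the anionic N3 pushed electron density into the filled d shell of Cu4, enough to make insertion into C2-I1 possible. It also held that the tightly bound d electrons resisted the trivalent state, and it looked for a substantial barrier. It judged the remote para aryl group with its cyclic carbamate almost neutral electronically, and it counted the weak C2-I1 bond and the large, polarisable iodide, a good bridge at the transition state, as the main help. It took the start for a stabilised side-by-side complex, held by dispersion between the arene and the bipyridine, and it saw the gas phase leaving the charge gathering on iodide unsheltered, both of which pushed the barrier upward. It pictured the product as a crowded copper centre whose strong new bonds to carbon and iodide only partly repaid the cost of oxidation, leaving the step uphill. It placed the saddle point fairly late, with Cu4-C2 nearly formed and C2-I1 well stretched.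

A: What did the calculation give?

B: OrbMol v2 was fitted to ωB97M-V/def2-TZVPD, and a small network taught at that level on similar steps corrected its electronic energies. The electronic energies hold no zero-point energy. Values are gas-phase electronic energy, measured from the starting minimum. The step has a 26.3 kcal/mol barrier. One conformer and arrangement of the partners was followed, and a lower one is not ruled out. The second minimum sits 22.0 kcal/mol above the first. The finish holds a return barrier of 4.3 kcal/mol.

A: And the atoms around Cu4?

B: C2-I1 runs from 2.09 Å at the outset to 2.47 Å at the top and to 3.05 Å at the finish. At the top Cu4-C2 is 2.03 Å, at the finish 1.90 Å. At the top Cu4-I1 is 2.51 Å, at the finish 2.49 Å. The angle C2-Cu4-I1 is 65° at the top and 87° at the finish. At the top the angle N3-Cu4-C2 is 90°, at the finish 84°. Cu4-N3 runs from 1.97 Å at the top to 1.89 Å at the finish.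

A: How did the forecast fare?

B: On the barrier the forecaster said 29.0 kcal/mol, which is 2.7 kcal/mol too high. On end minus start the forecaster gave 12.0 kcal/mol, which is 10.0 kcal/mol too low. The guess of 2.00 Å for Cu4-C2 in the transition structure was 0.03 Å too short. The guess for C2-I1 at the saddle point, 2.42 Å, turned out 0.05 Å too short. The remaining steps of the cycle were not calculated. Copper holds one nitrogen of the chelating ligand only loosely at the end of this step.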